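In the substrate `[C:5]([O-:2])(C(S(=O)(c1ccc(OCc2cc(ccc2)-c2c(cc(OC)cc2C)C)cc1)=O)(C)C)=O`, the carboxylate group, made up of C5, O2 and a second oxygen, is bonded to a carbon that also carries two methyl groups and a sulfonyl group; the rest of the molecule lies beyond the sulfonyl group. In the allyl bromide `[CH2:8](C=C)[Br:4]`, C8 is a methylene carbon that bears Br4 and a vinyl group. The product side is `c1cc(ccc1OCc1cc(-c2c(cc(cc2C)OC)C)ccc1)S(C(C)([C:5](=O)[O:2][CH2:8]C=C)C)(=O)=O` with `[Br-:4]`: the new ester group has O2 bonded to C8, and Br4 stands alone as bromide. What happens here is a halide displacement at carbon by a carboxylate. Two bonds are involved, both at C8: O2-C8 forms and C8-Br4 breaks. How long are these two bonds at the transition state, and what angle do O2, C8 and Br4 make there?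

The allyl bromide has C8-Br4 at 1.99 Å at the path's reactant end, and the product has O2-C8 at 1.45 Å at the path's end. The optimised structure in between has 2.10 Å for O2-C8 and 2.44 Å for C8-Br4 at the saddle point, and an angle O2-C8-Br4 of 167° in the transition structure. How far has each of the two bonds changed there? On this question, the charges and the Wiberg bond orders are those of GFN2-xTB. The saddle point shows an O2-C8 bond order of 0.26 at the saddle and a C8-Br4 bond order of 0.51. The oxygen O2 is also bonded to C5, and that bond has a C5-O2 bond order of 1.42. Which partner gives electrons to the other? The substrate has given up charge at the saddle point, and the allyl bromide has taken up charge at the transition state. How high is the barrier?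

The source of energies and structures is a neural network potential, OrbMol v2. For the height of this step, values are gas-phase electronic energy, counted from the complex of both partners, where nothing else is named. The step as drawn faces a barrier of 15.8 kcal/mol. The path started from one initial conformer. The potential imitates ωB97M-V/def2-TZVPD.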